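`[CH:5]#[N+:1][NH-:2].C[C:8](C)=[CH:4]C#N>>C[C:8]1(C)[NH:2][N:1]=[CH:5][C@H:4]1C#N`

`[CH:5]#[N+:1][NH-:2].COC(=O)[CH:4]=[C:8](C)C>>COC(=O)[C@@H:4]1[CH:5]=[N:1][NH:2][C:8]1(C)C`

Read from left to right, both reactions drawn here are of one class: each is a 1,3-dipolar cycloaddition of a nitrile imine to an alkene.

What stays the same in the cyano member and the methoxycarbonyl member is the nitrile imine and the carbon skeleton around the alkene double bond. The nitrile imine is a chain of three atoms: C5 carries one hydrogen and a triple bond to N1, N1 bears a formal positive charge, and N2 carries one hydrogen and a formal negative charge. The alkene has a double bond C4-C8; C8 carries two methyl groups, and C4 carries one hydrogen and one other group. In both reactions two new bonds form, C5-C4 and N2-C8, and no bond is drawn as breaking. C4-C8 drops to a single bond, and C5-N1 is drawn as a double bond in the product. The one group changed is the group on C4: a cyano group in the cyano member, a methoxycarbonyl group in the methoxycarbonyl member. It sits directly on C4, an atom that gains a bond, and none of its own bonds changes as drawn. Each product is a five-membered ring of C4, C5, N1, N2 and C8, with a hydrogen on N2, two methyl groups on C8, and the cyano or methoxycarbonyl group on C4, drawn in one configuration.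

The zero of both barriers is the separated molecules; at 1.0 kcal/mol or less a gap counts as too close to call; the numbers compared are electronic energies in the gas phase; no structure is optimised anew for either level: the geometries are those of B3LYP-D3(BJ)/def2-SVP.

The cyano member's barrier stands at 9.6 kcal/mol and the methoxycarbonyl member's at 8.4 kcal/mol at M06-2X/def2-TZVP: the two lie 1.2 kcal/mol apart, and the methoxycarbonyl member has the lower barrier.

At ωB97M-V/def2-TZVP one finds a barrier of 8.3 kcal/mol for the cyano member and of 7.0 kcal/mol for the methoxycarbonyl member; the gap is 1.3 kcal/mol, and the lower barrier is the methoxycarbonyl member's.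

Going from M06-2X/def2-TZVP to ωB97M-V/def2-TZVP, the barrier of the cyano member moves by -1.3 kcal/mol, that of the methoxycarbonyl member by -1.4 kcal/mol; taken as the methoxycarbonyl member's barrier less the cyano member's, the gap is -1.2 kcal/mol at M06-2X/def2-TZVP and -1.3 kcal/mol at ωB97M-V/def2-TZVP, a move of 0.1 kcal/mol.

Taking the counted pairs of the class together, 115 pairs of 134 reactions, a single barrier moves by a median of 1.4 kcal/mol, the gap of a pair by a median of 0.2 kcal/mol, signs left aside; eight of ten gaps stay within 0.4 kcal/mol; counted over the 83 pairs whose gap is called at M06-2X/def2-TZVP: the same order at ωB97M-V/def2-TZVP in 81, the other order in none, too close to call in 2; the count leaves this pair out.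

Should a further pair of this class come up, what the gap is at M06-2X/def2-TZVP serves as the estimate at ωB97M-V/def2-TZVP, and eight of ten stay within 0.4 kcal/mol of that; a single barrier is another matter: its median move, 1.4 kcal/mol, is at least twice the gap's, 0.2 kcal/mol; none of these numbers says how accurate either level is.

This pair's gap moves by 0.1 kcal/mol, within the allowance of 0.4 kcal/mol; the pair's order holds: the methoxycarbonyl member has the lower barrier at M06-2X/def2-TZVP and at ωB97M-V/def2-TZVP.

How often such an estimate holds was counted on some computed cases of the class; for further cases it may hold less often.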